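In `C#[C:7][C:1]#[N:6]>>C#[C:7][N+:6]#[C-:1]`, the bond C7-N6 has to be made and the bond C7-C1 has to be broken. What changes in this step is this: a carbon-nitrogen bond forms and a carbon-carbon bond breaks; the class of this step holds steps that start from one molecule, taken from two public data sets and computed anew, that share one pattern of such changes with it. The class takes in which changing bonds share an atom and leaves out all else in a structure; in size the members go up to 10 non-hydrogen atoms.

What is the starting molecule? It is cyanoacetylene, an open chain of four non-hydrogen atoms with a single hydrogen at one end. That hydrogen stands on a terminal carbon, which is joined by a triple bond to C7. C7 is joined by a single bond to C1, and C1 is joined by a triple bond to N6, the nitrogen at the other end of the chain.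

What stands at the reacting atoms? C7 belongs to the ethynyl group, and C1 and N6 make up the cyano group. N6 carries no other atom in the reactant.

What shape do the reacting atoms take at the saddle point? There, C7, C1 and N6 form a ring of three atoms.

What is new in the product? It is isocyanoacetylene, with the ethynyl group now on nitrogen through the new bond C7-N6. N6 stands between C7 and C1 and bears a formal positive charge. C1 is a terminal carbon, bound to N6 alone, and bears a formal negative charge.

The geometries come from B3LYP-D3(BJ)/def2-SVP; the barriers, electronic energies in the gas phase, count from the minimum at the reactant end of the path. At B3LYP-D3(BJ)/def2-SVP this step's barrier is 66.8 kcal/mol, at ωB97M-V/def2-TZVP 62.7 kcal/mol: a move by -4.1 kcal/mol. Its class, 297 steps computed alike, has a median of -1.9 kcal/mol for that change, with eight of ten from -5.2 kcal/mol to +5.7 kcal/mol: this step lies inside that span. The class's median move, -1.9 kcal/mol, is smaller than the allowance, so it is the allowance that counts; what carries over to a next step computed alike is the barrier at B3LYP-D3(BJ)/def2-SVP plus the class's median, with an allowance of 7.6 kcal/mol, as an estimate of the barrier at ωB97M-V/def2-TZVP: in the class itself that held for eight of ten or more of the steps. Taken as it is, this step's barrier at B3LYP-D3(BJ)/def2-SVP misses the one at ωB97M-V/def2-TZVP by 4.1 kcal/mol; with the median added the sum reads 64.9 kcal/mol and misses by 2.2 kcal/mol: within the allowance. The 297 steps counted include this step.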